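Where between ring and open chain does the saddle point of this step lie?

The step as drawn: `Clc1ccccc1[C@@H:5]1[CH:2]=[CH:4][O:8]1>>Clc1ccccc1/[CH:5]=[CH:2]/[CH:4]=[O:8]`

As drawn, from left to right, this step is a four-electron ring opening of a 2H-oxete.

Reading the reactant: it holds a four-membered ring. Going round that ring, the atoms are O8, C5, C2 and C4. C5 carries one hydrogen and a benzene ring, and that benzene ring has chlorine on the carbon next to the point of attachment. C5 is drawn as a stereocentre, and C2 and C4 share the double bond of the small ring.

Now the bookkeeping from reactant to product. O8-C5 breaks. C2-C5 rises to a double bond, O8-C4 rises to a double bond, and C4-C2 drops to a single bond. No new pair of atoms gets joined: the other three changes are all changes of order between atoms already bonded. C4 ends up as an aldehyde carbon.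

Open points for me: how far has O8-C5 stretched at the saddle point? The optimised structures have O8-C5 at 1.47 Å at the reactant end of the path and O8-C5 at 1.97 Å at the transition state.

For the next part, by bond order is meant the Wiberg bond order in the IAO basis, by charge the IAO charge, at B3LYP-D3(BJ)/def2-SVP. How much bond is left between O8 and C5, and where do the other three stand? At the saddle point the calculation finds a bond order of 0.50 for O8-C5 at the transition state, and O8-C5 has made 49% of its change in bond order. The other three bonds stand at a bond order of 1.35 for O8-C4, a bond order of 1.18 for C2-C5 and a bond order of 1.55 for C4-C2.

Does the breaking bond pull apart into charges? The oxygen end has -0.38 e on O8 at the reactant end of the path and -0.43 e on O8 at the transition state. The carbon end has 0.11 e on C5 at the reactant end of the path and 0.07 e on C5 at the transition state.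

So, back to the opening question: the transition state is central. Is there any intermediate on the way? Here the path runs in one stage.

Now the energies. Convention for these notes: the level is ωB97M-V/def2-TZVP//B3LYP-D3(BJ)/def2-SVP in the gas phase and the energies are given in electronic energy with zero-point energy, unless something else is named; a barrier is counted from the reactant at its lowest located minimum. How high is the climb? The calculation gives a barrier of 21.4 kcal/mol in electronic energy with zero-point energy above the reactant at its lowest located minimum at ωB97M-V/def2-TZVP//B3LYP-D3(BJ)/def2-SVP in the gas phase. Where does the step end? For the end point, take a reaction energy in electronic energy with zero-point energy between the separate, relaxed molecules of the two sides at ωB97M-V/def2-TZVP//B3LYP-D3(BJ)/def2-SVP in the gas phase that comes to -27.3 kcal/mol.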